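Let us put the reaction on the board and read its bonds: `C(=C\C=C\[C@H](O)C)/C#CC#CC#C[C:1]#[CH:7].C1CCCCC1[N:5]=[N+:8]=[N-:6]>>[n:6]1[n:8][n:5]([cH:7][c:1]1C#CC#CC#C/C=C/C=C/[C@H](O)C)C1CCCCC1`. C7-N5 and C1-N6 have to form, and the drawing shows no bond that has to break outright. The drawing shows a cycloaddition of an azide to a terminal alkyne that gives the 1,4-triazole.

C7 carries a hydrogen. C1 carries the rest of the substrate: three other triple bonds in a row, then two double bonds, then a carbon with a hydroxyl group and a methyl group. On the azide, N5 carries the cyclohexyl ring, N8 is the central nitrogen and N6 is the terminal one. In the product, C1, C7, N5, N8 and N6 make up the triazole ring.

So we have our questions for the board. How long are C7-N5 and C1-N6 in the transition state? What do C7-C1, N5-N8 and N8-N6 look like in that same picture? How high does the barrier lie, and where does the step finish? OrbMol v2 (a neural network potential) yielded energies and geometries. The potential approximates ωB97M-V/def2-TZVPD. A small network trained on related steps at the potential's target DFT level corrected geometries and energies alike.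

We take the lengths now. The saddle point shows lengths of 2.02 Å for C7-N5 and 2.29 Å for C1-N6. In the product we find a C7-N5 distance of 1.34 Å at the product end and C1-N6 at 1.36 Å at the product end of the path.

For the bonding, we note that GFN2-xTB gave both the charges and the Wiberg bond orders. The two new bonds show a C7-N5 bond order of 0.30 at the saddle and a C1-N6 bond order of 0.20. Inside the substrate we read a C7-C1 bond order of 2.41. Inside the azide we read an N5-N8 bond order of 1.45 and an N8-N6 bond order of 2.13.

Which partner gives electrons to the other? The cyclohexyl azide has given up electron density at the transition state, and the substrate has taken up electron density at the transition state.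

Now we come to the height. Before we read it, the measure is gas-phase electronic energy, from the complex of both partners. How high is the climb? The computation finds a 20.9 kcal/mol barrier. And what of the product side? Here we have an energy change of -70.4 kcal/mol, between the path's two minima. The barrier starts from a single arrangement and conformer of the partners, and a lower one is not ruled out.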